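How high is the barrier when this palladium alkyl hands a hydrogen to its metal? The step stands below.

`[Pd+:2]<-1(<-[P:3](c2c([P:4]1(C)C)cccc2)(C)C)[CH2:6][CH2:5]c1cnc(N(O)[C@@H]2CC=C[C@H]2OC)cc1>>[PdH+:2]<-1<-2(<-[CH:5](=[CH2:6]1)c1cnc(N(O)[C@@H]3CC=C[C@H]3OC)cc1)<-[P:4](c1ccccc1[P:3]2(C)C)(C)C`

What happens here is the loss of a beta hydrogen from a cationic palladium alkyl to the metal. An arrow in the drawing marks a ligand atom that lends electrons to the metal, and arrows from neighbouring carbons stand together for one side-on hold. The source of the geometries and energies is a neural network potential named OrbMol v2. At the start Pd2 carries bis(dimethylphosphino)benzene. C5 bears a pyridine ring, and that ring carries a nitrogen holding a hydroxyl group and a cyclopentene ring with a methoxy group. At the start H5 and C5 are held by Pd2 in an agostic contact that is not drawn. As drawn, Pd2-H5 forms, and C5-H5 breaks; C5 joins Pd2 as part of the bound alkene. On Pd2, C6 lies opposite P4 at the start and the former H5 opposite P3 at the end; rearranged forms were left out. The complex carries one positive charge, and no counterion was included. This is one step of the cycle, from a complex treated as formed.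

A forecaster, given the drawing, the kind of step and a note on the starting form, and no number, reasoned first that the start was already primed, with C5-H5 leaning into the open site, so that no ligand had to leave and little had to reorganise. It took the barrier to be small, mostly the cost of finishing the break of a bond the metal had already weakened. It judged that the methyl groups and rigid aryl backbone of the chelate added little hindrance, while their strong donation enriched the metal and favoured the incoming alkene. It held, however, that H5, as a true hydride opposite P3, would compete badly with that phosphine for the metal, which would penalise the product and leave it somewhat above the agostic start. It gave the pyridine ring on C5 a helping role, through conjugation with the developing alkene and support for positive character at C5 near the saddle point, tempered by the ring's electron-poor nature, and it treated the distant cyclopentene, hydroxylamine and ether groups as spectators. It pictured a late saddle point, with Pd2-H5 almost a finished hydride and C5-H5 well stretched.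

The calculation begins with the hydrogen in transit. C5-H5 is 1.21 Å at the outset and 1.67 Å at the top, and Pd2-H5 is 1.60 Å at the top and 1.57 Å at the finish. On C5-H5 at the saddle point the forecaster offered 1.50 Å, which is 0.17 Å too short, and the guess for Pd2-H5 at the transition state, 1.62 Å, ended up 0.02 Å too long. At the outset Pd2-C5 is 2.32 Å, at the top 2.30 Å. Pd2-C6 is 2.04 Å at the outset, 2.13 Å at the top and 2.33 Å at the finish. C6-C5 runs from 1.49 Å through 1.41 Å at the top to 1.36 Å. At the outset Pd2-P3 is 2.24 Å, at the top 2.30 Å, at the finish 2.35 Å, and Pd2-P4 passes from 2.33 Å through 2.28 Å at the top to 2.23 Å.

OrbMol v2 imitates ωB97M-V/def2-TZVPD, and a small network trained at that level on similar steps corrected its electronic energies. The energies now answer the opening question. The scale is gas-phase electronic energy, from the starting minimum, save where noted. This step has a barrier that comes to 3.2 kcal/mol in electronic energy. The barrier comes from a single initial conformer. The guess for the barrier in electronic energy, 4.5 kcal/mol, was 1.3 kcal/mol too high. Electronic energies contain no zero-point energy, while a hydrogen moves in this step. The calculation gives 2.9 kcal/mol as the free energy of activation at 298 K and one atmosphere (Grimme's treatment of low modes). Thermal terms stem from the potential without the correction. The second minimum sits 2.5 kcal/mol below the first in electronic energy, and the free energy of the step at 298 K comes to -2.2 kcal/mol. The guess of 2.0 kcal/mol for the end minus the start in electronic energy was 4.5 kcal/mol too high.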